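A: Here is the step as drawn: `c1n(c(cc1)/[CH:1]=[CH:2]/C(c1cc(c(c(c1)OC)OC)OC)=O)C.[CH:3]1=[CH:5][CH:8]=[CH:4]C1>>c1([C@H:1]2[C@H:2](C(c3cc(c(c(c3)OC)OC)OC)=O)[C@@H:4]3[CH:8]=[CH:5][C@H:3]2C3)cccn1C`. C1-C3 is a new bond, and C2-C4 is a new bond.

B: And the bonds inside each molecule, between the reacting carbons?

A: C2-C1 turns into a single bond. C3-C5 turns into a single bond, C8-C4 turns into a single bond, and C5-C8 turns into a double bond.

B: What do you call that?

A: The reaction is a Diels-Alder reaction.

B: What sits on the reacting atoms?

A: In the substrate, C1 carries a pyrrole ring with a methyl group on its nitrogen. C2 carries the carbonyl group, whose other side bears a benzene ring with three methoxy groups. In the cyclopentadiene, C3 and C4 are both joined to a methylene carbon, and C5 and C8 carry one hydrogen each.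

B: The two alkene carbons carry different groups, then. Are the two new bonds equally long at the saddle point, or is one of them shorter?

A: C1-C3 at the transition state, 2.11 Å, is shorter than C2-C4, 2.29 Å.

B: How do those lengths stand beside the product?

A: The computation gives C1-C3 at 1.57 Å in the path's last minimum and C2-C4 measuring 1.57 Å at the path's product end.

B: Now the bonding at the saddle point. What do the new bonds look like there?

A: GFN2-xTB gave the Wiberg bond orders and the charges. The new bonds show C1-C3 with a bond order of 0.36 at the saddle and C2-C4 with a bond order of 0.27.

B: And the bonds that were drawn in the two reactants?

A: The alkene bond of the substrate appears as C2-C1 with a bond order of 1.38 at the saddle point. Inside the cyclopentadiene, the computation shows C3-C5 with a bond order of 1.43, C5-C8 with a bond order of 1.40 and C8-C4 with a bond order of 1.48.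

B: Which partner gives electrons?

A: The cyclopentadiene has given up electron density at the transition state, and the substrate has taken up electron density at the transition state.

B: How high does the barrier lie?

A: Barriers are counted from the isolated molecules, in gas-phase electronic energy. The source of both energies and geometries is OrbMol v2, which is a neural network potential. The potential approximates ωB97M-V with def2-TZVPD. Energies and geometries both include a correction from a small network taught on like steps at the potential's target DFT level. For this step the computation yields an activation barrier of 12.2 kcal/mol. A single starting conformer stands behind the barrier.

B: And the product side?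

A: The step comes out with a reaction energy of -25.7 kcal/mol, between the separated, relaxed molecules of the two sides. The carbonyl group on the alkene lies under the diene (endo), and the other approach is not told here.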